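`CC(C)[CH2:5][C@@H:7](C)[O:4][CH:1]=[O:2]`

As someone who makes molecules, I start at the ester. O4 is the alkyl-side oxygen of a formate, and it sits on C7, a secondary carbon that also bears a methyl group and one hydrogen and is a stereocentre as drawn. Next door, C5 is a methylene carbon carrying an isopropyl group and two hydrogens, one of them named H5. On the other side of O4 stands C1, the formyl carbon, which bears one hydrogen and the carbonyl oxygen O2. The reaction as drawn is `CC(C)[CH2:5][C@@H:7](C)[O:4][CH:1]=[O:2]>>CC(C)/[CH:5]=[CH:7]\C.[O:4]=[CH:1][OH:2]`. As drawn, from left to right, this step is an ester pyrolysis (syn elimination of an acid from a carboxylic or carbonic ester).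

The starting material is one neutral, open-chain molecule, and it comes apart into two neutral molecules, an alkene and formic acid. H5 moves from carbon to oxygen: H5-C5 breaks and H5-O2 forms. The link between the alkyl chain and the ester is cut where C7-O4 breaks. In the same step, C5-C7 rises to a double bond, O4-C1 rises to a double bond, and C1-O2 drops to a single bond. At the saddle point, the reacting atoms H5, O2, C1, O4, C7 and C5 form a ring of six atoms.

In the new alkene, C5 bears the isopropyl group and one hydrogen, C7 bears the methyl group and one hydrogen, and those two groups are drawn cis. C7 is no longer a stereocentre. In the acid, O4 is now the carbonyl oxygen and O2 bears the former H5.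

Electronic energies in the gas phase, barriers from the reactant at its lowest located minimum; both levels on geometries from B3LYP-D3(BJ)/def2-SVP. At B3LYP-D3(BJ)/def2-SVP this step's barrier is 46.5 kcal/mol, at B3LYP-D3(BJ)/def2-TZVP 45.4 kcal/mol: a move by -1.1 kcal/mol. That move has a median of -1.1 kcal/mol in its class (151 steps computed alike) and runs from -1.7 kcal/mol to 0.0 kcal/mol in eight of ten: this step lies inside that span. What to allow for on a next step of this class computed alike: 1.1 kcal/mol around the barrier at B3LYP-D3(BJ)/def2-SVP with the class's median added, as in eight of ten or more of these steps. For this step too the sum came within the allowance: 45.4 kcal/mol, 0.0 kcal/mol from its barrier at B3LYP-D3(BJ)/def2-TZVP; with nothing added the two barriers lie 1.1 kcal/mol apart; this step is itself among the 151 steps counted.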